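`COC(=O)[C:1](C)=[N+:5]=[N-:6].Br[C:8]#[CH:2]`

The atoms at which bonding changes close a ring of five at the transition state: C1, N5 and N6 of the diazo ester `COC(=O)C(C)=[N+]=[N-]`, and C8 and C2 of bromoethyne `C#CBr`. With the labels in place the reaction is `COC(=O)[C:1](C)=[N+:5]=[N-:6].Br[C:8]#[CH:2]>>COC(=O)[C@:1]1(C)[N:5]=[N:6][C:8](Br)=[CH:2]1`. C1 carries a methyl group and the methyl ester group, and is joined by a double bond to N5, which bears the formal positive charge; N6 is terminal and bears the formal negative charge. In the alkyne, C8 holds the bromine atom and C2 holds a hydrogen atom.

Two bonds form. C1-C2 is a new bond between the substituted diazo carbon and the unsubstituted end of the alkyne. N6-C8 is a new bond between the terminal nitrogen and the brominated carbon. Inside the diazo unit, C1-N5 drops to a single bond. In the alkyne, the triple bond C2-C8 is drawn as a double bond in the product `COC(=O)[C@@:1]1(C)[CH:2]=[C:8](Br)[N:6]=[N:5]1`, a five-membered ring in which C1 has become a stereocentre with four different neighbours.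

The drawn structures leave several matters open. Where along the path does the transition state lie? How high is it? Does the path show one stage or two? How far have the two new bonds come at the points that the calculation resolves?

Two conventions are needed for what comes next. On the description of bonding, bond orders are Wiberg bond orders in the IAO basis. On energies, unless something else is named, an energy here is an electronic energy at B3LYP-D3(BJ)/def2-SVP in the gas phase, and a barrier is counted from the complex of the two partners.

The place to look on the reactant side of the path is the pair of gaps across which the ring closes, from C1 to C2 and from N6 to C8. In the calculation, 25% into the stretch of the path in which the bonds change, the electronic energy at B3LYP-D3(BJ)/def2-SVP in the gas phase stands at 18.7 kcal/mol above the complex of the two partners; C1-C2 is 2.31 Å long (bond order 0.21), N6-C8 is 2.38 Å long (0.18).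

The next matter is the position of the saddle point itself. According to the computed path, the transition state comes at 31% of the stretch of the path in which the bonds change, and judged by how far the bond changes have come, the transition state is early. Its height comes out as a barrier of 19.3 kcal/mol in electronic energy above the complex of the two partners at B3LYP-D3(BJ)/def2-SVP in the gas phase. A single-point energy on the same geometry yields a barrier of 20.9 kcal/mol in electronic energy above the complex of the two partners at ωB97M-V/def2-TZVP//B3LYP-D3(BJ)/def2-SVP in the gas phase.

As to the form of the profile, the path runs in one stage. What the calculation offers on the progress of each new bond is a midpoint for each: C1-C2 reaches half of its change at 46% of the stretch of the path in which the bonds change, and N6-C8 reaches half of its change at 54% of that stretch.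

What remains is the product end, where the same two contacts are the ones to inspect, now as members of the closed ring. There, 97% into the stretch of the path in which the bonds change, the electronic energy at B3LYP-D3(BJ)/def2-SVP in the gas phase stands at 34.4 kcal/mol below the complex of the two partners; C1-C2 is 1.56 Å long (bond order 0.96), N6-C8 is 1.56 Å long (0.98).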